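`Fc1cc(F)cc([C:1]([O:6][CH2:4][CH:3]=[CH2:2])=[CH2:7])c1`

Six atoms carry every change of bonding in this rearrangement: C1, O6, C4, C3, C2 and C7. In the reactant `Fc1cc(F)cc([C:1]([O:6][CH2:4][CH:3]=[CH2:2])=[CH2:7])c1` they make an open chain. C7 is the methylene end of the vinyl ether unit and is joined to C1 by a double bond. C1 also bears the difluorophenyl ring and the ether oxygen O6. O6 is bound to the allylic methylene C4, and the chain goes on through C3 to the terminal methylene C2. In the product `Fc1cc(F)cc([C:1](=[O:6])[CH2:7][CH2:2][CH:3]=[CH2:4])c1` the two ends of that chain are linked. C7-C2 forms and O6-C4 breaks. C1-O6 rises to a double bond, which is the ketone carbonyl, and C4-C3 rises to a double bond, which is the new terminal alkene. C7-C1 drops to a single bond, and C3-C2 drops to a single bond. One bond forms and one bond breaks, all in a single step, and the aryl ring with its two fluorine atoms is drawn alike on both sides.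

At the saddle point the reacting atoms form a ring of six atoms, and the optimised structure has the boat shape. The saddle point and the minima on both sides were optimised at B3LYP-D3(BJ)/def2-SVP in the gas phase; every other level enters as a single point on those structures.

How high is the barrier for this step, and how much energy is set free? How far does each answer depend on the level that is named with it? A convention comes before any value: barriers are counted from the reactant at its lowest located minimum; unless something else is named they are given in electronic energy, in the gas phase, at B3LYP-D3(BJ)/def2-SVP.

For the geometry's own level, the calculation finds a reaction energy in electronic energy between the separate, relaxed molecules of the two sides at B3LYP-D3(BJ)/def2-SVP in the gas phase that comes to -20.1 kcal/mol. For the barrier, keeping the structures of the saddle point and of the minima on both sides as B3LYP-D3(BJ)/def2-SVP gave them, the barrier in electronic energy above the reactant at its lowest located minimum in the gas phase is 27.7 kcal/mol at B3LYP-D3(BJ)/def2-SVP, 31.6 kcal/mol at B3LYP/def2-SVP and 34.2 kcal/mol at M06-2X/6-31G(d).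

The two single-point levels can now be taken one by one. As for the one without the dispersion term, in electronic energy in the gas phase, the change from B3LYP-D3(BJ)/def2-SVP to B3LYP/def2-SVP//B3LYP-D3(BJ)/def2-SVP raises the barrier, counted from the reactant at its lowest located minimum, by 3.9 kcal/mol. On the same structures this level yields a reaction energy in electronic energy between the separate, relaxed molecules of the two sides at B3LYP/def2-SVP//B3LYP-D3(BJ)/def2-SVP in the gas phase that comes to -19.8 kcal/mol. The remaining level differs in functional and in basis set, and for it in electronic energy in the gas phase, the change from B3LYP-D3(BJ)/def2-SVP to M06-2X/6-31G(d)//B3LYP-D3(BJ)/def2-SVP raises the barrier, counted from the reactant at its lowest located minimum, by 6.5 kcal/mol. Its companion value for the whole step is a reaction energy in electronic energy between the separate, relaxed molecules of the two sides at M06-2X/6-31G(d)//B3LYP-D3(BJ)/def2-SVP in the gas phase that comes to -19.9 kcal/mol.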